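In `c1n[cH:2][n:1][n:8][cH:5]1.c1ccc(CC[C:6]#[CH:9])cc1>>c1ccc(CC[c:6]2[cH:5]cn[cH:2][cH:9]2)cc1.[N:8]#[N:1]`, the bonds C5-C6 and C2-C9 have to be made, and the bonds C5-N8 and N1-C2 have to be broken. As drawn, from left to right, this step is a Diels-Alder reaction of a triazine or pyridazine with an alkyne in which dinitrogen leaves in the same kinetic step. From the saddle point the path followed at this level leads down to the aromatic ring and dinitrogen and passes the bicyclic adduct's geometry without stopping at a minimum.

The triazine is a six-membered ring of three nitrogen and three carbon atoms. N1 and N8 are the adjacent pair of nitrogens; N1 is bonded to C2 and N8 to C5, so C2 and C5 stand across the ring from each other. Each of these two carbons bears one hydrogen. C2 has the third ring nitrogen as its other neighbour, and C5 has an unlabelled ring carbon with its own hydrogen. The alkyne has its triple bond between C6 and C9. C9 is the terminal carbon and bears one hydrogen, while C6 bears a chain of two methylene groups that ends in a phenyl ring. The new bonds pair the chain-bearing carbon C6 with C5 and the terminal carbon C9 with C2. N8 and N1 leave as dinitrogen, bonded to each other by a triple bond. New in the other product is a pyridine ring, whose one nitrogen is the third nitrogen of the triazine: C6 stands across the ring from that nitrogen and bears the chain, and C5, C2 and C9 each bear one hydrogen.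

Both barriers start from the separated molecules; B3LYP-D3(BJ)/def2-SVP is the level of geometries, harmonic frequencies and energies alike; the gases are ideal, 1 atm each, 298.15 K; in this class two molecules meet at the saddle point. A Gibbs free energy of activation adds to the electronic barrier the changes in zero-point energy, thermal enthalpy and, times minus the temperature, entropy. The electronic barrier of this step, 17.6 kcal/mol, becomes 32.1 kcal/mol in free energy: the correction amounts to +14.5 kcal/mol. At the saddle point the two partners travel and tumble as one body; the free motion that is lost shows in the entropy term, +14.1 kcal/mol by itself. The class is counted over 296 steps: their median correction is +14.1 kcal/mol, and four in five of them fall between +12.9 kcal/mol and +15.4 kcal/mol; the step told here lies inside that range. With only the electronic barrier of a further step in hand: add 14.1 kcal/mol, keep 1.3 kcal/mol as margin; at least four of five counted steps lay inside. Applied here the rule yields 31.7 kcal/mol, the calculation 32.1 kcal/mol; that leaves 0.4 kcal/mol, which is inside the margin.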